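Let's take this case from the beginning, and look first at what the forecaster had in front of it. It had the structures, the bonds that change, the level, the medium and the question. It had no number from the calculation: no energy, no length, no charge. So you and I will start where it started.

The step as drawn is `C1CC[S:1]C1.C[CH2:4][S+:5](C)C>>C[CH2:4][S+:1]1CCCC1.C[S:5]C`. The step drawn here, read from left to right, is a bimolecular transfer of an alkyl group from an onium salt to a sulfide. Partner A is `C1CC[S:1]C1`, which bears S1, and partner B is `C[CH2:4][S+:5](C)C`, which bears C4 and S5.

What can you read off those structures? On the left, S1 sits in a ring of five atoms, four carbons and the sulfur, and it carries no formal charge. S5 carries the positive formal charge and holds two methyl groups and the ethyl group, whose methylene carbon is C4. On the right, the formal charge stands on S1, and S5 has left with its two methyl groups. S1-C4 forms and C4-S5 breaks.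

What might you conclude from that alone? The forecaster reasoned that the incoming and the departing sulfur would be neutral centres of comparable softness. It expected a nearly symmetric arrangement of the two partial bonds, both stretched well beyond a normal carbon-sulfur single bond. It expected C4-S5 to be a trace shorter than S1-C4. The transition state should therefore lie central. And the height of the climb? The forecaster thought the complex of the two partners would be only weakly bound. The forecaster reasoned that the primary carbon C4 would offer limited hindrance. The forecaster inferred a single figure for the barrier from these points and counted it from that complex.

Now let's turn to the calculation. It locates a saddle point with a single imaginary frequency of 419i cm-1, and along the path the bonds change in one stage.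

Take the new bond first. The path finishes with an S1-C4 distance of 1.84 Å at the product end of the path, and the saddle point has an S1-C4 distance of 2.45 Å at the transition state. The forecast of 2.45 Å for S1-C4 proved exactly right, which counts as a hit.

Now look at the bond that breaks. The path opens with a C4-S5 distance of 1.83 Å at the reactant end of the path, and the saddle point has a C4-S5 distance of 2.46 Å at the transition state. The forecast of 2.40 Å for C4-S5 proved 0.06 Å too short, which counts as a hit.

Put the two side by side: S1-C4 at the transition state, 2.45 Å, and C4-S5, 2.46 Å, are about the same. The three atoms involved make an angle S1-C4-S5 of 159° at the transition state.

How far have the bonds come at this point? To answer that you need a definition: the charges are IAO charges and the bond orders are of Wiberg's kind, in the IAO basis, at B3LYP-D3(BJ)/ma-def2-SVP (with p functions on hydrogen). The saddle point carries an S1-C4 bond order of 0.43 at the transition state and a C4-S5 bond order of 0.40. S1-C4 stands at 43% of its change in bond order, and C4-S5 stands at 59% of its change in bond order. On average the two forming and breaking bonds stand at 51% of their change in bond order, and the calculation adds a synchronicity of 0.85 at the transition state. The blind forecast that the transition state would be central holds: the transition state is central.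

Where does the charge sit meanwhile? On S1 the path opens with a charge of -0.02 e on S1 at the reactant end of the path and arrives at a charge of 0.24 e on S1 at the transition state. On S5 you start from a charge of 0.73 e on S5 at the reactant end of the path and arrive at a charge of 0.30 e on S5 at the transition state. Partner A has given up 0.35 e of charge at the transition state, and partner B has taken up 0.35 e of charge at the transition state.

That leaves the energies, and here you need the convention. The level is ωB97M-V/def2-TZVP//B3LYP-D3(BJ)/ma-def2-SVP (with p functions on hydrogen) in a conductor-like polarizable continuum model of acetonitrile, the energies are given in electronic energy and a barrier is counted from the complex of the two partners, unless something else is named; the geometries were optimised in that medium too.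

What does the step give overall? The calculation assigns it a reaction energy of 0.3 kcal/mol at ωB97M-V/def2-TZVP//B3LYP-D3(BJ)/ma-def2-SVP (with p functions on hydrogen) in a conductor-like polarizable continuum model of acetonitrile, in electronic energy, between the minima at the two ends of the path.

And what does it cost to bend each partner into its saddle-point shape? The 0.2 kcal/mol of electronic energy to distort partner A, the 30.5 kcal/mol of electronic energy to distort partner B and the electronic interaction energy of -13.3 kcal/mol between them add up to the barrier of 17.4 kcal/mol in electronic energy above the separated molecules at B3LYP-D3(BJ)/ma-def2-SVP (with p functions on hydrogen) in a conductor-like polarizable continuum model of acetonitrile.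

Finally, the calculation arrives at a 29.0 kcal/mol barrier at ωB97M-V/def2-TZVP//B3LYP-D3(BJ)/ma-def2-SVP (with p functions on hydrogen) in a conductor-like polarizable continuum model of acetonitrile, in electronic energy, above the complex of the two partners. The blind forecast of 20.0 kcal/mol for the barrier in electronic energy above the complex of the two partners at ωB97M-V/def2-TZVP//B3LYP-D3(BJ)/ma-def2-SVP (with p functions on hydrogen) in a conductor-like polarizable continuum model of acetonitrile proved 9.0 kcal/mol too low.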